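`c1cc(ccc1)C[N:9](C)[CH2:6]n1c2c(oc1=O)cccc2.c1c2c(ccc1)C(=O)[N:5]([O:3])C2=O`

C6-H6 and H6-O3 are the two bonds at issue in `c1cc(ccc1)C[N:9](C)[CH2:6]n1c2c(oc1=O)cccc2.c1c2c(ccc1)C(=O)[N:5]([O:3])C2=O>>n1([CH:6][N:9](C)Cc2ccccc2)c(oc2ccccc12)=O.c1c2C(=O)[N:5]([OH:3])C(=O)c2ccc1`. C6-H6 breaks and H6-O3 forms; in the product C6 keeps one hydrogen and O3 carries the former H6. The drawing shows a hydrogen atom transfer to the phthalimide N-oxyl radical.

What has to be known before any of this can be trusted? Three things: where H6 stands between C6 and O3, whether the bonds next to the reacting atoms take part, and what the step costs.

C6 is bonded to N9 and to the ring nitrogen of the fused ring system, and N9 bears a methyl group and a benzyl group. O3 is bonded to N5, which is flanked by the two carbonyl groups of the phthalimide oxyl. The drawing shows N9-C6 and N5-O3 as single bonds on both sides. A drawing is silent on lengths, however, and a sceptic asks for them.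

For C6-H6 the reference is a C6-H6 distance of 1.10 Å at the reactant end. Where does H6 stand between C6 and O3 at the saddle? The calculation places H6-O3 at 1.33 Å and C6-H6 at 1.27 Å in the transition state. For the new bond to H6, the comparison is an H6-O3 distance of 0.99 Å at the path's product end.

Now the neighbours: does N9-C6 differ between the three pictures? The computation yields N9-C6 measuring 1.44 Å at the path's reactant end, an N9-C6 distance of 1.39 Å in the transition structure and an N9-C6 distance of 1.37 Å in the path's last minimum. Does N5-O3 differ as well? The phthalimide oxyl shows N5-O3 at 1.25 Å at the reactant end of the path, an N5-O3 distance of 1.33 Å in the transition structure and an N5-O3 distance of 1.36 Å at the product end of the path.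

A set of lengths is no price, though. What does the step cost, and what must be fixed before that energy means anything? Here, gas-phase free energy (298 K, 1 atm, low modes after Grimme) is meant, counted from the two partners' complex. Both geometries and energies stem from a neural network potential, OrbMol v2. The potential imitates ωB97M-V with def2-TZVPD. The electronic energies were corrected by a small network taught on related steps at the potential's target DFT level. The step requires a barrier of 16.8 kcal/mol. One question remains: where does the step finish? Read from left to right, this step has a 7.1 kcal/mol reaction energy from the first minimum to the last, the products staying together as one complex. One conformer and arrangement of the partners was followed, and a lower one may exist. Thermal terms were taken from the potential without the correction.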